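`O=[C:5]=[CH:7]Br.C1CO[CH:9]=[CH:6]C1`

Look at what stays the same. Both reactions use one and the same six-membered ring, `[CH:6]1=[CH:9]OCCC1`, with the ring oxygen bonded to C9 and a double bond between C9 and C6. Both bring a ketene onto that double bond. In the ketene, C5 carries the oxygen, and C7 carries one hydrogen and one halogen. And both make the same changes: C7-C6 forms, C5-C9 forms, C7-C5 drops to a single bond and C9-C6 drops to a single bond. You end with a four-membered ring ketone fused to the six-membered ring. Write out the bromo reaction, `O=[C:5]=[CH:7]Br.C1CO[CH:9]=[CH:6]C1>>O=[C:5]1[C@@H:7](Br)[C@@H:6]2CCCO[C@H:9]12`, and the chloro reaction beside it, `O=[C:5]=[CH:7]Cl.C1CO[CH:9]=[CH:6]C1>>O=[C:5]1[C@H:7](Cl)[C@H:6]2CCCO[C@@H:9]12`, and check each of those atoms for yourself.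

What differs? One atom. The group on C7 is bromine in `O=[C:5]=[CH:7]Br` and chlorine in `O=[C:5]=[CH:7]Cl`. Where does that atom sit? Directly on a reacting carbon: C7 is one end of the new bond C7-C6. The halogen stays on C7 all the way into the product.

What is open, then? What does the swap do to the barrier? What do the two transition states look like, bond by bond? And what happens at the product end of the step?

Take the barrier. What follows is electronic energy at ωB97M-V/def2-TZVP on geometries from B3LYP-D3(BJ)/def2-SVP in the gas phase wherever nothing else is named, with each barrier counted from the separated molecules. In the calculation, from the chloro member to the bromo member the barrier in electronic energy above the separated molecules at ωB97M-V/def2-TZVP//B3LYP-D3(BJ)/def2-SVP in the gas phase goes up by 4.4 kcal/mol, from 23.4 kcal/mol to 27.8 kcal/mol.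

Now the transition states. Bond orders are Wiberg bond orders in the IAO basis, at B3LYP-D3(BJ)/def2-SVP. The swap sits at one end of C7-C6. That is the bond to ask about. Its partner is C5-C9, which joins the carbonyl carbon of the ketene to the ring carbon bearing the oxygen. How do the two stand in the bromo member? At the transition state of the bromo member, C5-C9 is further along than C7-C6. And in the chloro member? At the transition state of the chloro member, C7-C6 is less advanced than C5-C9. What about the share of its change that each bond has made, and how evenly the two go? The two members are about the same in the mean share of their change in bond order that the two forming bonds have made, the share of its change in bond order that C7-C6 has made, the share of its change in bond order that C5-C9 has made and the synchronicity, all at the transition state. And where does each saddle point stand on its path? The transition state is central in both members.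

At the product end, the reaction energy in electronic energy between the separate, relaxed molecules of the two sides at ωB97M-V/def2-TZVP//B3LYP-D3(BJ)/def2-SVP in the gas phase for the chloro member, -28.1 kcal/mol, and that for the bromo member, -27.4 kcal/mol, are about the same.

One thing remains for you to judge: how far does the effect on the barrier hang on the method? Set the gap you have already met beside this one: the barrier in electronic energy above the separated molecules at B3LYP-D3(BJ)/def2-SVP in the gas phase for the bromo member, 21.8 kcal/mol, is higher than that for the chloro member, 18.1 kcal/mol.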